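How far along its path does the saddle point of this step lie, and where does that place the step among others of its class? Start at the reactant end of the path, before any bond has started to change. The reaction as drawn is `CC(=O)[N-:6]/[N+:1](C)=[N:5]/C(F)(F)F.CS[C:2]#[CH:3]>>CS[C:2]1=[CH:3][N:5](C(F)(F)F)[N:1](C)[N:6]1C(C)=O`. As drawn, from left to right, this step is a 1,3-dipolar cycloaddition of an azimine to an alkyne.

One reactant, `CC(=O)[N-:6]/[N+:1](C)=[N:5]/C(F)(F)F`, is an open chain of three nitrogen atoms. N1, the central atom, carries a methyl group and the formal positive charge. It is joined to N5 by a double bond and to N6 by a single bond. N6, at one end of the chain, carries the formal negative charge and the acetyl group, whose carbonyl carbon is bonded directly to it. N5, at the other end, carries the trifluoromethyl group.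

The other reactant, `CS[C:2]#[CH:3]`, is a terminal alkyne, with C2 and C3 joined by a triple bond. C3 carries a hydrogen atom. C2 carries the methylthio group, bonded through its sulfur atom.

Two bonds form, and each joins an end of the nitrogen chain to an end of the alkyne. N5-C3 is a new bond between the nitrogen that bears the trifluoromethyl group and the carbon that bears hydrogen. N6-C2 is a new bond between the nitrogen that bears the acetyl group and the carbon that bears the methylthio group. N5-N1 drops to a single bond. C3-C2 drops to a double bond. N6-N1 is drawn as a single bond in both the azimine and the product.

The path runs through a saddle point at which the reacting atoms form a ring of five atoms: N5, N1, N6, C2 and C3.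

The product, `CS[C:2]1=[CH:3][N:5](C(F)(F)F)[N:1](C)[N:6]1C(C)=O`, is drawn with a ring of five atoms, and the formal charges of the azimine are gone from it. Going round this ring, C2 is bonded to C3, C3 to N5, N5 to N1, N1 to N6, and N6 back to C2. Each ring atom keeps the group it came with: the methylthio group on C2, hydrogen on C3, the trifluoromethyl group on N5, the methyl group on N1 and the acetyl group on N6.

Energies are electronic, at B3LYP-D3(BJ)/def2-SVP in the gas phase, counted from the complex of the two partners; how far a bond has come means the share made of its change in Wiberg bond order between the path's two ends. 15.6 kcal/mol is the barrier, -53.2 kcal/mol the reaction energy. At the saddle point N5-C3 measures 2.05 Å (bond order 0.37) and N6-C2 measures 2.31 Å (bond order 0.26). At the saddle point the two forming bonds have come 31% of their way on the mean; its class, 158 steps computed alike, has a median of 30%, with eight of ten from 28% to 32%: this step lies at the upper edge of that span, within a point of its end. Cut in two at their median reaction energy, -51.5 kcal/mol, these steps stand so: the more downhill half has its saddle points at a median of 29%, the other half at 30%: within a point of each other: in this class the two halves do not part; this step is of the more downhill half. Its class beside two others computed alike, in the order of their median reaction energies; each gives that median and the median of how far the bonds have come at the saddle points: this step's class, 158 steps: -51.5 kcal/mol, 30%; a hetero-Diels-Alder reaction of a diene with a heterodienophile, 614 steps: -15.4 kcal/mol, 43%; a loss of carbon monoxide from a pyrrole-2,3-dione to an imidoylketene, 49 steps: +39.7 kcal/mol, 75%. In this step's class the bonds have come within 2 points of the class's median in eight of ten or more of the steps: so much to allow for on a next step of the class. At the more reliable ωB97M-V/def2-TZVP the median reaction energy for the loss of carbon monoxide from a pyrrole-2,3-dione to an imidoylketene would be about +31 kcal/mol in place of +39.7 kcal/mol.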